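Let us put `C[C:1](C)([C:3]#N)[C:6](N)=[O:9]` on the board and read what sits where. C1 is a quaternary carbon: it carries two methyl groups, the cyano carbon C3 and the amide carbon C6. C6 carries the amino group and is doubly bonded to O9. On the other side of the arrow stands `C[C:1]1(C)[O:9][C@@:6]1(N)[C:3]#N`. There C1, O9 and C6 make a three-membered ring, the two methyl groups are still on C1, and C6 now holds both the amino group and the cyano group.

So the bookkeeping is short. The bond C1-C3 breaks. The bond C6-C3 forms, which moves the cyano group to the neighbouring carbon. The bond C1-O9 forms, which closes the ring, and C6-O9 drops to a single bond. The reacting atoms C1, C3, C6 and O9 form a ring of four atoms at the transition state.

What would one expect from these drawings alone? The forecaster reasoned that the cyano group would leave C1 as something like an anionic group bridging the two carbons. It reasoned that the methyl groups on C1 would steady the positive character left there, and that the amino group would feed into C6 as C3 arrives. The oxygen should trail, the forecaster argued, since O9 would turn toward C1 only once C1 has lost C3. The forecaster pictured a path through a single transition state with two recognisable parts, the cyano shift and then the ring closure. It also expected the product to lie well above the reactant, so the transition state should come late. The forecaster judged that giving up the amide stabilisation, cutting a carbon-carbon bond at a quaternary centre and making a small ring unaided would cost a very high barrier.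

Now we walk the path. A word on conventions: unless something else is named, an energy here is an electronic energy at B3LYP-D3(BJ)/def2-SVP in the gas phase, and a barrier is counted from the minimum at the reactant end of the path. And for the bonding, the charges are IAO charges and the bond orders are of Wiberg's kind, in the IAO basis.

We stop where the cyano carbon is pulling away from C1, and we look at how close C3 stands to C6 and O9 to C1: at 25% of the stretch of the path in which the bonds change the electronic energy at B3LYP-D3(BJ)/def2-SVP in the gas phase is 70.9 kcal/mol above the minimum at the reactant end of the path, with C6-C3 at 2.40 Å (bond order 0.05), C1-O9 at 2.34 Å (0.07), C1-C3 at 2.18 Å (0.62).

The next thing to ask is where the top of the climb lies. For the saddle point itself, the transition state comes at 58% of the stretch of the path in which the bonds change. On its position, the blind forecast that the transition state would be late does not hold: judged by how far the bond changes have come, the transition state is central.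

How high is it? The calculation finds a barrier in electronic energy above the minimum at the reactant end of the path at B3LYP-D3(BJ)/def2-SVP in the gas phase that comes to 96.2 kcal/mol. A single-point energy on the same geometry yields a barrier in electronic energy above the minimum at the reactant end of the path at ωB97M-V/def2-TZVP//B3LYP-D3(BJ)/def2-SVP in the gas phase that comes to 97.0 kcal/mol. Set against that height, the blind forecast of 65.0 kcal/mol for the barrier in electronic energy above the minimum at the reactant end of the path at B3LYP-D3(BJ)/def2-SVP in the gas phase was 31.2 kcal/mol too low.

Now the sequence of the bonds. C1-C3 is half changed at 32% of the stretch of the path in which the bonds change, whereas C1-O9 is half changed at 70% of that stretch. The blind forecast that C1-C3 would change before C1-O9 along the path holds: along the path C1-O9 lags behind C1-C3. For the migrating group's own two bonds, along the path C1-C3 changes before C6-C3. As to how the path is divided, the blind forecast that the path would run in two stages does not hold: along the path the bonds change in one stage.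

Finally we go to the product end and look at the new ring bond and at the new home of the cyano group: at 98% of the stretch of the path in which the bonds change the electronic energy at B3LYP-D3(BJ)/def2-SVP in the gas phase is 60.4 kcal/mol above the minimum at the reactant end of the path, with C6-C3 at 1.51 Å (bond order 0.96), C1-O9 at 1.64 Å (0.80), C1-C3 at 2.46 Å (0.02).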